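Question: how high is the barrier of the step below, and what is its reaction energy, at each of three levels of theory?

The answer starts from the structures: `C[O:2][C:9]Cl.COC(=O)c1ccc([SiH3:8])cc1>>COC(=O)c1ccc([SiH2:8][C@H:9](Cl)[O:2]C)cc1`. On the left, C9 is the carbene carbon, and it carries a chlorine atom and the oxygen O2, which in turn bears a methyl group. C9 has no hydrogen on this side. The other partner is a benzene ring with an ester group para to the silicon atom Si8, and Si8 bears three hydrogens, among them H8. On the right, C9 holds chlorine, O2, Si8 and the former H8, and it is drawn as a stereocentre. The step drawn here, read from left to right, is an insertion of a singlet carbene into the Si-H bond of a hydrosilane. Two bonds form, C9-Si8 and C9-H8, and one breaks, Si8-H8.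

What height does the saddle point reach above the separated molecules? What energy lies between the two sides? How far does each of these numbers differ from one level to the next?

The saddle point and the minima on both sides were optimised at B3LYP-D3(BJ)/def2-SVP, and each further level is a single point on those structures. Here the level is B3LYP-D3(BJ)/def2-SVP in the gas phase, energies are told in electronic energy and a barrier is measured from the separated molecules, save where something else is named. For the path to the saddle point, the calculation has a barrier of 4.0 kcal/mol in electronic energy above the separated molecules at B3LYP-D3(BJ)/def2-SVP in the gas phase. Between the two sides of the step stands a reaction energy of -63.7 kcal/mol in electronic energy between the separate, relaxed molecules of the two sides at B3LYP-D3(BJ)/def2-SVP in the gas phase.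

Next comes M06-2X/def2-TZVP. The path to the saddle point now has a barrier of 5.9 kcal/mol in electronic energy above the separated molecules at M06-2X/def2-TZVP//B3LYP-D3(BJ)/def2-SVP in the gas phase. Going from B3LYP-D3(BJ)/def2-SVP to M06-2X/def2-TZVP//B3LYP-D3(BJ)/def2-SVP, in electronic energy in the gas phase, raises the barrier, counted from the separated molecules, by 1.9 kcal/mol. The two sides of the step are separated by a reaction energy of -61.9 kcal/mol in electronic energy between the separate, relaxed molecules of the two sides at M06-2X/def2-TZVP//B3LYP-D3(BJ)/def2-SVP in the gas phase.

The remaining level is ωB97M-V/def2-TZVP. Here the saddle point stands at a barrier of 6.1 kcal/mol in electronic energy above the separated molecules at ωB97M-V/def2-TZVP//B3LYP-D3(BJ)/def2-SVP in the gas phase. Going from B3LYP-D3(BJ)/def2-SVP to ωB97M-V/def2-TZVP//B3LYP-D3(BJ)/def2-SVP, in electronic energy in the gas phase, raises the barrier, counted from the separated molecules, by 2.1 kcal/mol. For the two sides of the step, the computed value is a reaction energy of -60.5 kcal/mol in electronic energy between the separate, relaxed molecules of the two sides at ωB97M-V/def2-TZVP//B3LYP-D3(BJ)/def2-SVP in the gas phase.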